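In the reaction `C[c:3]1[n:5][n:6][n:2](C2CC2)[n:8]1>>C[C:3]#[N+:8][N-:2]C1CC1.[N:5]#[N:6]`, two groups sit on the ring of the reactant: a methyl group on the carbon C3 and a cyclopropyl group on the nitrogen N2. As drawn, from left to right, this step is a loss of dinitrogen from a 2,5-disubstituted tetrazole to a nitrile imine.

The reactant `C[c:3]1[n:5][n:6][n:2](C2CC2)[n:8]1` is a five-membered ring of one carbon and four nitrogen atoms, and it carries no formal charge as drawn. Read around the ring from the carbon, the atoms run C3, N5, N6, N2, N8, and N8 is bonded back to C3. C3 has two ring nitrogens as neighbours, N5 and N8, and bears the methyl group as its one substituent. N2 stands between N6 and N8 and bears the cyclopropyl group, a three-membered carbon ring attached through one of its carbons. N5, N6 and N8 bear no substituent, and no ring atom bears a hydrogen.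

Two ring bonds break in this step: C3-N5 and N2-N6. These are the two bonds that tie the neighbouring atoms N5 and N6 to the rest of the ring. No bond forms between atoms that are unbonded in the reactant. The bonds C3-N8 and N6-N5 stay in place: each is a ring bond in the reactant and a triple bond in a product as drawn.

N5 and N6 make up the product `N#N`. The atoms C3, N8 and N2 stay in one molecule, the open chain `C[C:3]#[N+:8][N-:2]C1CC1`, with the methyl group at one end and the cyclopropyl group at the other. In it, N8 bears a formal positive charge and N2 a formal negative charge.

B3LYP-D3(BJ)/def2-SVP for energies, geometries and harmonic frequencies alike, an ideal gas at 298.15 K and 1 atm; in this class one molecule passes through the saddle point, and barriers count from the reactant at its lowest located minimum. A Gibbs free energy of activation adds to the electronic barrier the changes in zero-point energy, thermal enthalpy and, times minus the temperature, entropy. In electronic energy 43.8 kcal/mol, in free energy 39.9 kcal/mol: this reaction's correction comes to -3.9 kcal/mol. One molecule keeps its translation and nearly all its rotation: the entropy term alone comes to -0.9 kcal/mol. Four in five of 197 counted reactions of the class show a correction from -5.0 kcal/mol to -4.1 kcal/mol, median -4.7 kcal/mol; here it lies over that range. What to try on a further reaction of the class: take off 4.7 kcal/mol, allow a margin of 0.6 kcal/mol; at least four cases in five stayed inside that. Here: 39.1 kcal/mol with the median correction, 39.9 kcal/mol by the calculation: 0.8 kcal/mol apart, outside the margin.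

How often such an estimate holds was counted on some computed cases of the class; for further cases it may hold less often.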